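Bonds to make and break in `CO[C:2](=[O:3])[CH-:8][N+:4]#[C:5]C[Si](C)(C)C>>CO[c:2]1[o:3][c:5](C[Si](C)(C)C)[n:4][cH:8]1`: C5-O3 forms, and no bond breaks outright. The step drawn here, read from left to right, is a ring closure of a C-acyl nitrile ylide to an oxazole.

Notes on the reactant. C2 is the carbon of a methyl ester: it carries the methoxy group and the carbonyl oxygen O3. C2 is joined to C8, which has one hydrogen and the formal negative charge. C8 is bonded to N4, which has the formal positive charge and a triple bond to C5. C5 carries the trimethylsilylmethyl group. O3 and C5 are the two ends of the chain O3, C2, C8, N4, C5.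

The drawing also rewrites three bonds: C2-O3 drops to a single bond, C8-C2 rises to a double bond, and the triple bond C5-N4 is drawn as a double bond in the product. What is new in the product is a neutral five-membered oxazole ring, with the methoxy group on C2, the trimethylsilylmethyl group on C5 and the hydrogen on C8.

Gas phase, electronic energies, barriers from the reactant at its lowest located minimum; the geometries come from B3LYP-D3(BJ)/def2-SVP. +0.2 kcal/mol: by so much this step's barrier moves from B3LYP-D3(BJ)/def2-SVP, 9.6 kcal/mol, to B3LYP-D3(BJ)/def2-TZVP, 9.8 kcal/mol. The class's own record, 53 steps computed alike: a median move of +0.3 kcal/mol, eight of ten from -0.2 kcal/mol to +0.7 kcal/mol: this step lies inside that span. A small median move, +0.3 kcal/mol: the allowance is what to mind; for a next step computed alike expect the barrier at B3LYP-D3(BJ)/def2-TZVP within 0.5 kcal/mol of its barrier at B3LYP-D3(BJ)/def2-SVP plus the class's median: eight of ten or more of the steps counted came within the allowance. If nothing is added, this step's barrier at B3LYP-D3(BJ)/def2-SVP is 0.2 kcal/mol off the one at B3LYP-D3(BJ)/def2-TZVP; with the median added the sum reads 9.9 kcal/mol and misses by 0.1 kcal/mol: within the allowance. This step belongs to the 53 steps counted.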